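The bonds to be made and broken in `CC[S+:1]([CH2:5][CH3:9])[CH-:6]c1ccncc1>>[CH2:9]=[CH2:5].CC[S:1][CH2:6]c1ccncc1` are these: H9-C6 forms, H9-C9 breaks and C5-S1 breaks. The step drawn here, read from left to right, is an alpha',beta elimination of a free sulfonium ylide over five centres, the ylide carbon taking the beta hydrogen, giving an alkene and a sulfide. The reactant is the sulfonium ylide `CC[S+:1]([CH-:6]c1ccncc1)[CH2:5][CH3:9]`. S1 bears the positive formal charge and three carbon groups: an ethyl group, a second ethyl group made up of C5 and C9, and C6. C6 bears the negative formal charge, one hydrogen and a pyridine ring, attached through the ring carbon opposite the ring nitrogen. In the second ethyl group, C5 is the methylene carbon attached to S1, and C9 is the methyl carbon that carries H9. The five centres of the step are C6, S1, C5, C9 and H9. C9-C5 rises to a double bond, giving ethene, `[CH2:9]=[CH2:5]`. The second product is the neutral sulfide `CC[S:1][CH2:6]c1ccncc1`, in which S1 carries two carbon groups and C6 is a methylene carbon bearing the former H9, S1 and the pyridine ring. Barriers from the reactant at its lowest located minimum, in electronic energy, in the gas phase, on geometries optimised at B3LYP-D3(BJ)/def2-SVP. At B3LYP/def2-SVP this step's barrier is 16.3 kcal/mol, at B3LYP-D3(BJ)/def2-SVP 15.3 kcal/mol: a move by -1.0 kcal/mol. Its class, 62 steps computed alike, has a median of +0.2 kcal/mol for that change, with eight of ten from -0.9 kcal/mol to +0.8 kcal/mol: this step lies under the lower end of that span. A small median move, +0.2 kcal/mol: the allowance is what to mind; take what B3LYP/def2-SVP gives for the barrier of a next step computed alike, add the class's median, and the result estimates the B3LYP-D3(BJ)/def2-SVP barrier within an allowance of 1.1 kcal/mol: for eight of ten or more of the counted steps the allowance was enough. With nothing added this step's barriers at B3LYP/def2-SVP and at B3LYP-D3(BJ)/def2-SVP lie 1.0 kcal/mol apart; the sum comes to 16.5 kcal/mol with the median, 1.2 kcal/mol away: outside the allowance; here the barrier at B3LYP/def2-SVP taken as it is lies nearer than the sum. This step is itself among the 62 steps counted. This step's barrier is better taken from ωB97M-V/def2-TZVP, which on the same geometries gives 25.1 kcal/mol.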